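`C[C:2]1(C)[CH:5]=[CH:7][CH:1]=[C:9](c2ccc(F)cc2)[S:3]1`

The saturated ring carbon C2 carries two methyl groups and is bonded to S3 on one side and to C5 on the other. S3 is also bonded to C9, which carries a phenyl ring with a fluorine atom para to the point of attachment. The ring of the reactant has six atoms, one of them sulfur, and holds two carbon-carbon double bonds. The step as drawn is `C[C:2]1(C)[CH:5]=[CH:7][CH:1]=[C:9](c2ccc(F)cc2)[S:3]1>>C[C:2](C)=[CH:5]/[CH:7]=[CH:1]\[C:9](c1ccc(F)cc1)=[S:3]`. The step drawn here, read from left to right, is a six-electron ring opening of a 2H-thiopyran, in which the bond from sulfur to the saturated ring carbon breaks, to an open-chain thiocarbonyl compound with a cis middle double bond. In the drawing, S3-C2 breaks. S3-C9 rises to a double bond, C2-C5 rises to a double bond and C7-C1 rises to a double bond, and C5-C7 drops to a single bond and C1-C9 drops to a single bond.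

How high is the saddle point of this step? What becomes of that height as the bare electronic energy gives way to other kinds of energy? From which point is it counted, and where does the step end?

The level is ωB97M-V/def2-TZVP//B3LYP-D3(BJ)/def2-SVP in the gas phase and the energies are given in electronic energy, unless something else is named; a barrier is counted from the reactant at its lowest located minimum. The calculation finds a barrier of 32.3 kcal/mol in electronic energy above the reactant at its lowest located minimum at ωB97M-V/def2-TZVP//B3LYP-D3(BJ)/def2-SVP in the gas phase. Zero-point energy is the next term to consider: going from electronic energy to electronic energy with zero-point energy at B3LYP-D3(BJ)/def2-SVP in the gas phase lowers the barrier, counted from the reactant at its lowest located minimum, by 1.4 kcal/mol. With this term included, the step has a barrier of 30.9 kcal/mol in electronic energy with zero-point energy above the reactant at its lowest located minimum at ωB97M-V/def2-TZVP//B3LYP-D3(BJ)/def2-SVP in the gas phase. Enthalpy is the next kind: going from electronic energy to enthalpy at B3LYP-D3(BJ)/def2-SVP in the gas phase lowers the barrier, counted from the reactant at its lowest located minimum, by 1.3 kcal/mol. The same saddle point then carries a barrier of 31.0 kcal/mol in enthalpy above the reactant at its lowest located minimum at ωB97M-V/def2-TZVP//B3LYP-D3(BJ)/def2-SVP in the gas phase. For the harmonic free energy, going from electronic energy to free energy (harmonic, 1 atm) at B3LYP-D3(BJ)/def2-SVP in the gas phase lowers the barrier, counted from the reactant at its lowest located minimum, by 1.7 kcal/mol. This kind of energy yields a barrier of 30.6 kcal/mol in free energy (harmonic, 1 atm) above the reactant at its lowest located minimum at ωB97M-V/def2-TZVP//B3LYP-D3(BJ)/def2-SVP in the gas phase. The low modes can also be treated after Grimme: going from electronic energy to free energy (low modes after Grimme, 1 atm) at B3LYP-D3(BJ)/def2-SVP in the gas phase lowers the barrier, counted from the reactant at its lowest located minimum, by 1.6 kcal/mol. That treatment yields a barrier of 30.7 kcal/mol in free energy (low modes after Grimme, 1 atm) above the reactant at its lowest located minimum at ωB97M-V/def2-TZVP//B3LYP-D3(BJ)/def2-SVP in the gas phase.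

The standard state of a free energy names the pressure or concentration at which every species is taken, a gas at a fixed pressure and a dissolved species at a fixed concentration. On the concentration standard state, the harmonic treatment gives a barrier of 30.6 kcal/mol in free energy (harmonic, 1 M) above the reactant at its lowest located minimum at ωB97M-V/def2-TZVP//B3LYP-D3(BJ)/def2-SVP in the gas phase. The treatment after Grimme gives a barrier of 30.7 kcal/mol in free energy (low modes after Grimme, 1 M) above the reactant at its lowest located minimum at ωB97M-V/def2-TZVP//B3LYP-D3(BJ)/def2-SVP in the gas phase.

The reactant here is one molecule, so no pair of partners enters the count. And a count that starts from the end of the path itself? It gives a barrier of 32.3 kcal/mol in electronic energy above the minimum at the reactant end of the path at ωB97M-V/def2-TZVP//B3LYP-D3(BJ)/def2-SVP in the gas phase.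

What remains is where the step leads. The step has a reaction energy in electronic energy between the minima at the two ends of the path at ωB97M-V/def2-TZVP//B3LYP-D3(BJ)/def2-SVP in the gas phase that comes to 24.8 kcal/mol. It shows a reaction energy in electronic energy between the minima at the two ends of the path at B3LYP-D3(BJ)/def2-SVP in the gas phase that comes to 19.1 kcal/mol.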